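What happens to the bonds, how high is the barrier and where does the transition state lie when the step `CC(C)[C:9]1=[CH:4][CH2:6][C:3](=[O:2])[C@H:8]1C>>CC(C)/[C:9]([CH:4]=[CH2:6])=[CH:8]/C.[C-:3]#[O+:2]` runs from left to right?

Start with the groups on the reacting atoms. C9 carries an isopropyl group and is doubly bonded to C4, which carries one hydrogen. C4 is joined to C6, a methylene carbon. C6 is joined to C3, the carbonyl carbon, whose oxygen is O2. On the other side of C3 stands C8, which carries a methyl group and one hydrogen and is bonded to C9. The reactant is a ketone with a five-membered ring. The right-hand side of the step shows two molecules, a diene and carbon monoxide.

The drawing fixes which bonds must change. C6-C3 and C8-C3 break, and C3 leaves the ring with O2 as carbon monoxide. C6-C4 rises to a double bond, and C9-C8 rises to a double bond. C4-C9 drops to a single bond, and C3-O2 rises to the triple bond of carbon monoxide. The diene thus has C6-C4 and C9-C8 as its double bonds, with the isopropyl group on C9 and the methyl group on C8.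

The step drawn here, read from left to right, is a cheletropic loss of carbon monoxide from a cyclic ketone to a diene.

What could be guessed from these structures alone? The forecaster reasoned that the reverse addition of carbon monoxide to a diene would be allowed by orbital symmetry, and that no intermediate would be needed. It reasoned that one transition state would therefore carry the whole step. The forecaster thought that cutting two carbon-carbon bonds at once would be costly, and that the gain in conjugation would pay back little of that cost. It reasoned that the very stable departing fragment would keep the barrier from being prohibitive. The forecaster reasoned that the methyl group on C8 would make C8-C3 the bond to loosen more readily, and that C8-C3 would change before C6-C3 within the same motion. The forecaster judged that the transition state would come roughly midway, with both bonds markedly stretched and neither of them gone.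

Now the calculation. Unless something else is named, an energy here is an electronic energy at B3LYP-D3(BJ)/def2-SVP in the gas phase, and a barrier is counted from the minimum at the reactant end of the path. Bond orders are Wiberg bond orders in the IAO basis and charges are IAO charges.

The place to start is the pair of bonds that hold the carbonyl carbon C3 in the ring. Along the computed path, 26% into the stretch of the path in which the bonds change, the electronic energy at B3LYP-D3(BJ)/def2-SVP in the gas phase stands at 41.1 kcal/mol above the minimum at the reactant end of the path; C6-C3 is 1.92 Å long (bond order 0.71), C8-C3 is 1.77 Å long (0.78).

Where does the transition state lie? The transition state comes at 53% of the stretch of the path in which the bonds change. How high does it stand? The calculation finds a barrier of 56.3 kcal/mol in electronic energy above the minimum at the reactant end of the path at B3LYP-D3(BJ)/def2-SVP in the gas phase. Beside it stands a barrier of 59.4 kcal/mol in electronic energy above the minimum at the reactant end of the path at ωB97M-V/def2-TZVP//B3LYP-D3(BJ)/def2-SVP in the gas phase. The blind forecast of 47.0 kcal/mol for the barrier in electronic energy above the minimum at the reactant end of the path at B3LYP-D3(BJ)/def2-SVP in the gas phase was 9.3 kcal/mol too low. The blind forecast that the transition state would be central holds: judged by how far the bond changes have come, the transition state is central.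

Do C6-C3 and C8-C3 change together or one after the other? C6-C3 is half changed at 44% of the stretch of the path in which the bonds change, and C8-C3 is half changed at 49% of that stretch. As for the sequence, the blind forecast that C8-C3 would change before C6-C3 along the path has the numbers leaning against it: they put C6-C3 ahead, though not by enough on every measure for a firm call. The forecast that the path would run in one stage holds: along the path the bonds change in one stage.

What remains is to look once more at the two bonds to C3, now on the far side of the transition state. 97% into the stretch of the path in which the bonds change, the electronic energy at B3LYP-D3(BJ)/def2-SVP in the gas phase stands at 41.2 kcal/mol above the minimum at the reactant end of the path; C6-C3 is 2.70 Å long (bond order 0.05), C8-C3 is 2.58 Å long (0.07). The point at 97% of that stretch is not the path's end: its energy stands 12.1 kcal/mol above the minimum at the product end of the path. The calculation gives a 29.1 kcal/mol reaction energy in electronic energy between the minima at the two ends of the path at B3LYP-D3(BJ)/def2-SVP in the gas phase.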